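`COC(=O)[C:7](/[CH:5]=[CH:1]/OC(C)=O)=[N+:2]=[N-:3]`

A student asks: how high is the barrier of this ring closure, and which number do people mean when they say "the barrier"?

Let us start with the drawing. C7 carries the ester group and the diazo unit, N2 and then N3, and it is also joined to C5. C5 is double-bonded to C1, and C1 carries the acetoxy group. The reaction as drawn is `COC(=O)[C:7](/[CH:5]=[CH:1]/OC(C)=O)=[N+:2]=[N-:3]>>COC(=O)[C:7]1=[CH:5][C@@H:1](OC(C)=O)[N:3]=[N:2]1`.

The step drawn here, read from left to right, is a 1,5-electrocyclisation of a vinyldiazo compound to a 3H-pyrazole.

Four bonds matter in the drawing: C1-N3 forms, C5-C7 rises to a double bond, and C1-C5 and N2-C7 each drop to a single bond. The product has a five-membered ring.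

What would one expect from the drawing alone? The forecaster reasoned that the ester group on C7 would stabilise the reactant and raise the price of disturbing the diazo unit. It expected the acetoxy group to add a torsional cost as C1 pyramidalises. The forecaster concluded that the ester's stabilisation of the reactant would weigh heaviest in the barrier. For the overall energy, the forecaster reasoned that a new bond and a closed ring would be gained. It expected part of the diazo delocalisation and of the ester conjugation to be lost. The forecaster judged that the closure would be downhill overall.

Now let us fix our terms. The level is ωB97M-V/def2-TZVP//B3LYP-D3(BJ)/def2-SVP in the gas phase and the energies are given in electronic energy, unless something else is named; a barrier is counted from the minimum at the reactant end of the path.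

The calculation finds a barrier of 28.7 kcal/mol in electronic energy above the minimum at the reactant end of the path at ωB97M-V/def2-TZVP//B3LYP-D3(BJ)/def2-SVP in the gas phase. The blind forecast of 24.0 kcal/mol for the barrier in electronic energy above the minimum at the reactant end of the path at ωB97M-V/def2-TZVP//B3LYP-D3(BJ)/def2-SVP in the gas phase was 4.7 kcal/mol too low.

That number is only one kind of energy, so let us walk through the others. Zero-point energy is the vibrational energy that a molecule keeps even in its lowest state, and a bare electronic energy leaves it out. With that term the climb comes to a barrier of 27.9 kcal/mol in electronic energy with zero-point energy above the minimum at the reactant end of the path at ωB97M-V/def2-TZVP//B3LYP-D3(BJ)/def2-SVP in the gas phase. Enthalpy brings a barrier of 27.2 kcal/mol in enthalpy above the minimum at the reactant end of the path at ωB97M-V/def2-TZVP//B3LYP-D3(BJ)/def2-SVP in the gas phase. Free energy with a separate treatment of the low modes gives a barrier of 28.7 kcal/mol in free energy (low modes after Grimme, 1 atm) above the minimum at the reactant end of the path at ωB97M-V/def2-TZVP//B3LYP-D3(BJ)/def2-SVP in the gas phase.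

Now keep the structures and change the method. On the geometries optimised at B3LYP-D3(BJ)/def2-SVP, the saddle point's and those of the minima on both sides, the barrier in electronic energy above the minimum at the reactant end of the path in the gas phase comes to 28.8 kcal/mol at B3LYP-D3(BJ)/def2-SVP, 31.5 kcal/mol at M06-2X/6-311+G(d,p), 29.0 kcal/mol at PBE0-D3(BJ)/def2-SVP, 28.0 kcal/mol at PBE0-D3(BJ)/def2-TZVP and 28.7 kcal/mol at ωB97M-V/def2-TZVP.

The last variation surrounds the molecule with a continuum. Going from the gas phase to the SMD (solvation model based on density) continuum model of acetonitrile at B3LYP-D3(BJ)/def2-SVP, in electronic energy, lowers the barrier, counted from the minimum at the reactant end of the path, by 1.6 kcal/mol.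

That leaves the place where the step leads. The closure has a reaction energy of -2.4 kcal/mol in electronic energy between the minima at the two ends of the path at ωB97M-V/def2-TZVP//B3LYP-D3(BJ)/def2-SVP in the gas phase. The blind forecast of -14.0 kcal/mol for the reaction energy in electronic energy between the minima at the two ends of the path at ωB97M-V/def2-TZVP//B3LYP-D3(BJ)/def2-SVP in the gas phase was 11.6 kcal/mol too low.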